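Start with what the drawing alone can vouch for. In `C=C[C:4](C(=O)OC)=[N+:9]=[N-:7]` the carbon C4 carries a vinyl group and an ester group, and it is bonded to N9, which leads on to the terminal nitrogen N7. In `c1coc([C:5]#[CH:6])c1` the alkyne carbon C5 carries a furyl ring, while C6 carries a hydrogen and nothing else. What has to be settled is the pairing: which alkyne carbon meets C4, and which meets N7?

The drawing allows two answers. On the substituted carbon at carbon path, `C=C[C:4](C(=O)OC)=[N+:9]=[N-:7].c1coc([C:5]#[CH:6])c1>>C=C[C@@:4]1(C(=O)OC)[N:9]=[N:7][CH:6]=[C:5]1c1ccco1`, C4-C5 and N7-C6 form, and the furyl ring ends up on the ring carbon bonded to C4. On the substituted carbon at nitrogen path, `C=C[C:4](C(=O)OC)=[N+:9]=[N-:7].c1coc([C:5]#[CH:6])c1>>C=C[C@@:4]1(C(=O)OC)[N:9]=[N:7][C:5](c2ccco2)=[CH:6]1`, C4-C6 and N7-C5 form, and the furyl ring ends up on the ring carbon bonded to N7. Each product, `C=C[C@@:4]1(C(=O)OC)[N:9]=[N:7][CH:6]=[C:5]1c1ccco1` or `C=C[C@:4]1(C(=O)OC)[CH:6]=[C:5](c2ccco2)[N:7]=[N:9]1`, holds a ring of five atoms with C4 as a quaternary carbon. In both, C4-N9 drops to a single bond and C5-C6 drops from a triple to a double bond.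

What could one say before any calculation? The forecaster reasoned that C4 would be the end of the dipole that bonds more strongly. It argued that the furyl group would polarise the alkyne and leave C6 the better acceptor. It thought that C5 would be well able to carry the charge building up on the alkyne carbon still waiting for nitrogen. It reasoned that C6 could not stabilise such a charge in the rival pairing. The forecaster expected that the path joining C4 to C6 and N7 to C5 would have the lower barrier. It guessed a size for the gap as well.

Unless the sentence names something else, read every energy as electronic energy at ωB97M-V/def2-TZVP on geometries from B3LYP-D3(BJ)/def2-SVP in the gas phase and every barrier as measured from the separated molecules. Now the barriers themselves. The blind forecast that the substituted carbon at nitrogen path would have the lower barrier holds: the barrier in electronic energy above the separated molecules at ωB97M-V/def2-TZVP//B3LYP-D3(BJ)/def2-SVP in the gas phase on the substituted carbon at nitrogen path, 17.9 kcal/mol, is lower than that on the substituted carbon at carbon path, 20.1 kcal/mol. The blind forecast of 3.0 kcal/mol for the gap by which the substituted carbon at nitrogen path would lie below the other, both barriers taken in electronic energy above the separated molecules at ωB97M-V/def2-TZVP//B3LYP-D3(BJ)/def2-SVP in the gas phase, came out 0.8 kcal/mol too large, which counts as a hit.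

Barriers say nothing yet about the structures at the top. What do the two saddle points look like? By bond order is meant the Wiberg bond order in the IAO basis, by charge the IAO charge, at B3LYP-D3(BJ)/def2-SVP. In both, the reacting atoms form a ring of five atoms, and the ester carbonyl group is s-trans to the reacting C4-N9 double bond. The calculation finds 2.38 Å for C4-C5 and 2.05 Å for N7-C6 at the transition state of the substituted carbon at carbon path. For the rival saddle point the optimised structure has 2.21 Å for C4-C6 and 2.24 Å for N7-C5 at the transition state of the substituted carbon at nitrogen path.

Which path does the comparison of barriers single out, and by how much? Put side by side, the barrier in electronic energy above the separated molecules at ωB97M-V/def2-TZVP//B3LYP-D3(BJ)/def2-SVP in the gas phase of the substituted carbon at nitrogen path lies 2.2 kcal/mol below that of the substituted carbon at carbon path. The substituted carbon at nitrogen path is favoured over the substituted carbon at carbon path, of the paths computed.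

How far have the two structures travelled from the starting molecules? The transition state is early in both paths. Do C4 and N7 set the two structures apart? The two paths are about the same in the charge on C4 and the charge on N7, all at the transition state. Next come the alkyne carbons, whose partners differ between the paths. Read on these atoms, the charges come to -0.06 e on C5 at the transition state of the substituted carbon at carbon path and -0.20 e on C6. The rival saddle point carries -0.07 e on C5 at the transition state of the substituted carbon at nitrogen path and -0.22 e on C6.

Could the energies of the two products tell the paths apart? The reaction energy in electronic energy between the separate, relaxed molecules of the two sides at ωB97M-V/def2-TZVP//B3LYP-D3(BJ)/def2-SVP in the gas phase on the substituted carbon at carbon path, -45.5 kcal/mol, and that on the substituted carbon at nitrogen path, -45.0 kcal/mol, are about the same. What do the same two barriers come to at the level that supplied the geometries? The barrier in electronic energy above the separated molecules at B3LYP-D3(BJ)/def2-SVP in the gas phase on the substituted carbon at carbon path, 14.6 kcal/mol, and that on the substituted carbon at nitrogen path, 14.1 kcal/mol, are about the same.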